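`COC[CH2:5][OH:1].C1CC[C:8](=[O:3])C1`

C5 carries the hydroxyl group O1-H1, the hydrogen H5, a second hydrogen and a methoxymethyl group. The second molecule is a five-membered ring. Its carbonyl carbon is C8, double-bonded to O3 and set between two methylene groups. The reaction as drawn is `COC[CH2:5][OH:1].C1CC[C:8](=[O:3])C1>>COC[CH:5]=[O:1].C1CC[CH:8]([OH:3])C1`.

As drawn, from left to right, this step is an uncatalysed transfer of two hydrogens from an alcohol to a carbonyl group.

H5-C5 and O1-H1 break, while H5-C8 and H1-O3 form. C5-O1 rises to a double bond, and C8-O3 drops to a single bond.

What should happen, going by the structures alone? The forecaster expected H5 to move as a hydride and H1 as a proton. It reasoned that no metal or acid would polarize the carbonyl group, so the transfer should be hard. The forecaster judged that trading a ketone for an aldehyde and a primary alcohol for a secondary one would cost energy, so the transition state should be late. The forecaster thought the hydride motion would be the demanding part, and it expected H5-C5 to change before H5-C8. It concluded that both transfers would run in one continuous motion through a single saddle point with no intermediate.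

Now the path itself, from the reactant end. For all that comes, the level is B3LYP-D3(BJ)/def2-SVP in the gas phase and the energies are given in electronic energy, unless something else is named; a barrier is counted from the complex of the two partners. In the same way, bond orders are Wiberg bond orders in the IAO basis.

Consider the bonds at H5 and H1: at 2% of the stretch of the path in which the bonds change the electronic energy at B3LYP-D3(BJ)/def2-SVP in the gas phase is 9.4 kcal/mol above the complex of the two partners, with H5-C8 at 1.95 Å (bond order 0.04), H1-O3 at 1.64 Å (0.11), H5-C5 at 1.10 Å (0.90), O1-H1 at 0.98 Å (0.76).

Where does the transition state lie? The transition state lies at 48% of the stretch of the path in which the bonds change. The blind forecast that the transition state would be late does not hold: the four forming and breaking bonds have made 53% of their change in bond order at the transition state, on average: by that measure (under 40% early, over 60% late) it is central; where it lies on the way, in per cent of the stretch, is another measure.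

How high is that saddle point? The calculation gives a barrier of 38.4 kcal/mol in electronic energy above the complex of the two partners at ωB97M-V/def2-TZVP//B3LYP-D3(BJ)/def2-SVP in the gas phase. Beside it stands a barrier of 32.9 kcal/mol in electronic energy above the complex of the two partners at B3LYP-D3(BJ)/def2-SVP in the gas phase. The blind forecast of 42.0 kcal/mol for the barrier in electronic energy above the complex of the two partners at B3LYP-D3(BJ)/def2-SVP in the gas phase lies 9.1 kcal/mol over the calculated value.

Do the bonds change together or one after the other? Along the path H1-O3 and H5-C8 change together. For H5 itself, H5-C5 is half changed at 48% of the stretch of the path in which the bonds change, and H5-C8 is half changed at 49% of that stretch. Turning to the sequence at this atom, the blind forecast that H5-C5 would change before H5-C8 along the path stays open: the calculation does not settle it.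

What of the overall course? The forecast that the path would run in one stage holds: the path runs in one stage.

Now H5 and H1 are the atoms to watch again: at 94% of the stretch of the path in which the bonds change the electronic energy at B3LYP-D3(BJ)/def2-SVP in the gas phase is 19.5 kcal/mol above the complex of the two partners, with H5-C8 at 1.11 Å (bond order 0.84), H1-O3 at 0.98 Å (0.79), H5-C5 at 1.76 Å (0.09), O1-H1 at 1.75 Å (0.08).

At 94% of that stretch the path is not yet at its end: the energy there lies 9.8 kcal/mol above the minimum at the product end of the path. The step has a reaction energy in electronic energy between the minima at the two ends of the path at B3LYP-D3(BJ)/def2-SVP in the gas phase that comes to 9.7 kcal/mol.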